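`C[C@H:6]1[CH:1]=[C:9](C2CCC2)[CH2:7][S:5]1(=O)=O`

Start with what sits on the ring. S5 carries two oxygens and is bonded to C6 and C7. C6 holds a methyl group and one hydrogen, while C7 is a bare methylene. C7 is bonded to C9, which carries a cyclobutyl group. C9 is double-bonded to C1, which holds one hydrogen and is bonded to C6. The ring has five members.

The step as drawn is `C[C@H:6]1[CH:1]=[C:9](C2CCC2)[CH2:7][S:5]1(=O)=O>>C/[CH:6]=[CH:1]/[C:9](C1CCC1)=[CH2:7].O=[S:5]=O`. As drawn, from left to right, this step is a cheletropic loss of sulfur dioxide from a 3-sulfolene to a diene.

Reading the two sides against each other, C6-S5 and C7-S5 break. C6-C1 rises to a double bond, C9-C7 rises to a double bond, and C1-C9 drops to a single bond. On the right, the methyl group stands on the diene at C6 and the cyclobutyl group at C9, and the sulfur leaves with both its oxygens.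

A synthetic chemist wants a plain answer here: how high is the barrier to losing the sulfur dioxide, and how much of that number depends on the level used? The saddle point and the minima on both sides were optimised at B3LYP-D3(BJ)/def2-SVP in the gas phase, and every other level is a single point on those geometries. How far does each single point sit from the geometry's own level? Does the answer change with the basis set, the functional, or both?

In what follows, barriers are counted from the reactant at its lowest located minimum; unless something else is named they are given in electronic energy, in the gas phase, at B3LYP-D3(BJ)/def2-SVP.

The first single point changes only the basis set, and set against B3LYP-D3(BJ)/def2-SVP, B3LYP-D3(BJ)/6-31G(d)//B3LYP-D3(BJ)/def2-SVP raises the barrier, counted from the reactant at its lowest located minimum, by 2.8 kcal/mol, both in electronic energy in the gas phase. The next one changes both functional and basis set, and set against B3LYP-D3(BJ)/def2-SVP, M06-2X/6-31G(d)//B3LYP-D3(BJ)/def2-SVP raises the barrier, counted from the reactant at its lowest located minimum, by 11.3 kcal/mol, both in electronic energy in the gas phase. That functional then gets another basis set, and set against B3LYP-D3(BJ)/def2-SVP, M06-2X/def2-TZVP//B3LYP-D3(BJ)/def2-SVP raises the barrier, counted from the reactant at its lowest located minimum, by 13.1 kcal/mol, both in electronic energy in the gas phase. The next single point keeps the basis set of the geometry's own level and changes the functional, and set against B3LYP-D3(BJ)/def2-SVP, PBE0-D3(BJ)/def2-SVP//B3LYP-D3(BJ)/def2-SVP raises the barrier, counted from the reactant at its lowest located minimum, by 7.7 kcal/mol, both in electronic energy in the gas phase. The last one changes both once more, and set against B3LYP-D3(BJ)/def2-SVP, ωB97M-V/def2-TZVP//B3LYP-D3(BJ)/def2-SVP raises the barrier, counted from the reactant at its lowest located minimum, by 14.9 kcal/mol, both in electronic energy in the gas phase.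

What, then, does the barrier come to at each level? With the saddle point and the minima on both sides kept as optimised at B3LYP-D3(BJ)/def2-SVP, the barrier in electronic energy above the reactant at its lowest located minimum in the gas phase comes to 19.7 kcal/mol at B3LYP-D3(BJ)/def2-SVP, 22.5 kcal/mol at B3LYP-D3(BJ)/6-31G(d), 31.0 kcal/mol at M06-2X/6-31G(d), 32.7 kcal/mol at M06-2X/def2-TZVP, 27.4 kcal/mol at PBE0-D3(BJ)/def2-SVP and 34.5 kcal/mol at ωB97M-V/def2-TZVP.

How do the two sides of the drawn equation stand against each other at these same levels? The calculation has a reaction energy of 10.0 kcal/mol in electronic energy between the separate, relaxed molecules of the two sides at B3LYP-D3(BJ)/def2-SVP in the gas phase. Changing the basis set alone brings a reaction energy of 13.3 kcal/mol in electronic energy between the separate, relaxed molecules of the two sides at B3LYP-D3(BJ)/6-31G(d)//B3LYP-D3(BJ)/def2-SVP in the gas phase. With the next functional come a reaction energy of 17.3 kcal/mol in electronic energy between the separate, relaxed molecules of the two sides at M06-2X/6-31G(d)//B3LYP-D3(BJ)/def2-SVP in the gas phase and a reaction energy of 17.9 kcal/mol in electronic energy between the separate, relaxed molecules of the two sides at M06-2X/def2-TZVP//B3LYP-D3(BJ)/def2-SVP in the gas phase. Then stand a reaction energy of 21.3 kcal/mol in electronic energy between the separate, relaxed molecules of the two sides at PBE0-D3(BJ)/def2-SVP//B3LYP-D3(BJ)/def2-SVP in the gas phase and, closing the series, a reaction energy of 18.8 kcal/mol in electronic energy between the separate, relaxed molecules of the two sides at ωB97M-V/def2-TZVP//B3LYP-D3(BJ)/def2-SVP in the gas phase.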